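Before trusting any number, ask what the drawing alone can settle. The alkene `CC(C)(C)OC(=O)[C:5](C)=[CH2:1]` has two unlike ends: C1 carries two hydrogens, whereas C5 carries a methyl group and the ester group. Its partner `[CH:3]#[N+:6][NH-:9]` is a chain of three atoms, with a hydrogen on C3, a formal positive charge on N6, and a hydrogen and a formal negative charge on N9. The ends of that chain, C3 and N9, are the atoms that can bond to the alkene.

Which end of the chain meets which end of the alkene? The drawing allows two answers. One is `[CH:3]#[N+:6][NH-:9].CC(C)(C)OC(=O)[C:5](C)=[CH2:1]>>CC(C)(C)OC(=O)[C@@:5]1(C)[NH:9][N:6]=[CH:3][CH2:1]1`: C3-C1 forms, N9-C5 forms, and the product `CC(C)(C)OC(=O)[C@:5]1(C)[CH2:1][CH:3]=[N:6][NH:9]1` has C5 bonded to nitrogen; this is the substituted carbon at nitrogen path. The other is `[CH:3]#[N+:6][NH-:9].CC(C)(C)OC(=O)[C:5](C)=[CH2:1]>>CC(C)(C)OC(=O)[C@:5]1(C)[CH:3]=[N:6][NH:9][CH2:1]1`: C3-C5 forms, N9-C1 forms, and the product `CC(C)(C)OC(=O)[C@:5]1(C)[CH:3]=[N:6][NH:9][CH2:1]1` has C5 bonded to carbon; this is the substituted carbon at carbon path. Each product holds a ring of five atoms, and in each C1-C5 drops to a single bond and C3-N6 drops from a triple to a double bond. The two paths share their starting structures and differ in the bonds they make.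

What would someone expect who sees only the structures? The forecaster reasoned that the ester group would leave the larger empty-orbital lobe on C1. It reasoned that the larger filled-orbital lobe of the chain would sit on C3. Matching these lobes should pair C3 with C1. The forecaster thought that the slim nitrogen N9 would reach the substituted C5 more readily than C3 would. The forecaster expected that the path forming C3-C1 and N9-C5 would have the lower barrier, and that a clear gap would separate the two paths.

The level is ωB97M-V/def2-TZVP//B3LYP-D3(BJ)/def2-SVP in the gas phase, the energies are given in electronic energy and a barrier is counted from the separated molecules, unless something else is named. Concerning the order of the two paths, the blind forecast that the substituted carbon at nitrogen path would have the lower barrier holds: the barrier in electronic energy above the separated molecules at ωB97M-V/def2-TZVP//B3LYP-D3(BJ)/def2-SVP in the gas phase on the substituted carbon at carbon path, 5.9 kcal/mol, is higher than that on the substituted carbon at nitrogen path, 3.9 kcal/mol. The blind forecast of 2.5 kcal/mol for the gap by which the substituted carbon at nitrogen path would lie below the other, both barriers taken in electronic energy above the separated molecules at ωB97M-V/def2-TZVP//B3LYP-D3(BJ)/def2-SVP in the gas phase, came out 0.5 kcal/mol too large, which counts as a hit.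

What do these barriers rest on? Two saddle points have to be looked at. At each transition state the reacting atoms form a ring of five atoms, with the carbonyl group on C5 s-cis. How far apart are the atoms that must bond? The optimised structure has 2.22 Å for C3-C1 and 2.57 Å for N9-C5 at the transition state of the substituted carbon at nitrogen path. Across the fork comes 2.38 Å for C3-C5 and 2.27 Å for N9-C1 at the transition state of the substituted carbon at carbon path.

Distances are one measure and bond orders another: the bond orders are of Wiberg's kind, in the IAO basis, at B3LYP-D3(BJ)/def2-SVP. On average the two forming bonds stand at 23% of their change in bond order at the transition state of the substituted carbon at nitrogen path, with a synchronicity of 0.71 at the transition state of the substituted carbon at nitrogen path. On average the two forming bonds stand at 26% of their change in bond order at the transition state of the substituted carbon at carbon path, with a synchronicity of 0.88 at the transition state of the substituted carbon at carbon path.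

What stands at the fork once both saddle points are in hand? The substituted carbon at nitrogen path is favoured over the substituted carbon at carbon path, of the paths computed, and the barrier in electronic energy above the separated molecules at ωB97M-V/def2-TZVP//B3LYP-D3(BJ)/def2-SVP in the gas phase of the substituted carbon at carbon path lies 2.0 kcal/mol above that of the substituted carbon at nitrogen path.

Does that gap come with a visible difference between the transition states? Take the progress of the bonds: the mean share of their change in bond order that the two forming bonds have made at the transition state of the substituted carbon at nitrogen path, 23%, and that at the transition state of the substituted carbon at carbon path, 26%, are about the same. Take the balance between the two forming bonds: the synchronicity at the transition state of the substituted carbon at nitrogen path, 0.71, is smaller than that at the transition state of the substituted carbon at carbon path, 0.88. As for the position on the path, the transition state is early in both paths.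

Do the products differ too? In the calculation, the reaction energy in electronic energy between the separate, relaxed molecules of the two sides at ωB97M-V/def2-TZVP//B3LYP-D3(BJ)/def2-SVP in the gas phase on the substituted carbon at carbon path, -65.8 kcal/mol, is higher than that on the substituted carbon at nitrogen path, -68.7 kcal/mol.

How does the comparison look at the level used for the geometries? The barrier in electronic energy above the separated molecules at B3LYP-D3(BJ)/def2-SVP in the gas phase on the substituted carbon at carbon path, 2.6 kcal/mol, is higher than that on the substituted carbon at nitrogen path, -0.2 kcal/mol.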